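Start with the groups on the reacting atoms, as you can read them off the drawing: `COC(OC)[C@@:5]1(C)[CH2:4][C:8](=O)[O:6]1>>COC(OC)[C:5](C)=[CH2:4].O=[C:8]=[O:6]`. As drawn, from left to right, this step is a loss of carbon dioxide from a beta-lactone ([2+2] cycloreversion to an alkene). What is the reactant? It is a four-membered lactone with two substituents on one ring carbon. Which carbon is that? C5 carries a methyl group and a dimethoxymethyl group, is bonded to O6 and C4, and is a stereocentre as drawn. C4 is a methylene carbon that links C5 to C8. C8 is the carbonyl carbon, with its own carbonyl oxygen, and it closes the ring through O6. Which bonds go? Two bonds break: C4-C8 and C5-O6. What becomes of the bonds that remain between these atoms? C4-C5 rises to a double bond, and O6-C8 rises to a double bond. One product is an alkene with a methylene end at C4, and the stereocentre at C5 has no counterpart in it. The other product is carbon dioxide, made up of C8, O6 and the carbonyl oxygen. No structure was relaxed in a solvent model: each such model acts on the gas-phase geometries as they are; barriers are heights above the reactant at its lowest located minimum; every barrier here is an electronic energy at B3LYP-D3(BJ)/def2-SVP. In the gas phase this step's barrier is 38.2 kcal/mol; in a conductor-like polarizable continuum model of toluene it is 36.2 kcal/mol: the change of medium shifts the barrier by -2.0 kcal/mol. Looking at all 172 counted steps of this class, the median shift of the barrier is -2.1 kcal/mol; eight of ten lie between -3.5 kcal/mol and -0.3 kcal/mol; this step belongs to those counted and lies within that span. As for a further step of this class, the barrier in the conductor-like model of toluene is estimated as the one in the gas phase less 2.1 kcal/mol; the margin on that is 1.8 kcal/mol (so far does the span reach from its median); that margin is on the change of medium alone; with 1.8 kcal/mol of margin on 2.1 kcal/mol, eight cases of ten share the sign of the shift, while its size runs from -3.5 kcal/mol to -0.3 kcal/mol. Worked through for this step, 38.2 kcal/mol less 2.1 kcal/mol equals 36.1 kcal/mol, while the conductor-like model of toluene gives 36.2 kcal/mol, and that leaves 0.1 kcal/mol, inside the margin; the barrier in the gas phase, left as it is, lies 2.0 kcal/mol from the value computed in the conductor-like model of toluene.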